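The step to follow is `CS[C@H]1C[C@@H:3]2[CH:5]=[N:2][C@@:1]1(c1ccccc1)[N:8]=[N:9]2>>CS[C@H]1C[CH:3]=[CH:5][N:2]=[C:1]1c1ccccc1.[N:9]#[N:8]`. The reactant is a bicyclic skeleton with two bridgehead carbons, C1 and C3, joined by three bridges of two atoms each. One bridge consists of N8 and N9, doubly bonded to each other, with N8 bonded to C1 and N9 bonded to C3. A second bridge consists of N2 and C5, also doubly bonded, with N2 bonded to C1 and C5 bonded to C3. The third bridge is saturated: a carbon bearing the methylthio group is bonded to C1, and a methylene carbon is bonded to C3. C1 carries the phenyl group, so this bridgehead has no hydrogen. C3 carries one hydrogen. The methylthio group therefore stands one atom away from C1, while the phenyl group stands directly on it.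

The step drawn here, read from left to right, is a retro-Diels-Alder loss of dinitrogen from the bicyclic adduct of an azine and an alkene. Two bonds break as drawn, C1-N8 and N9-C3. N8 and N9 leave as `N#N`. The other product, `CS[C@H]1C[CH:3]=[CH:5][N:2]=[C:1]1c1ccccc1`, has a ring of six atoms. In that ring C1-N2 rises to a double bond, C3-C5 rises to a double bond and C5-N2 drops to a single bond. The phenyl group remains on C1.

The drawing leaves open how the two breaking bonds behave and what the passage costs. For the numbers that come, charges are IAO charges and bond orders are Wiberg bond orders in the IAO basis. The level is B3LYP-D3(BJ)/def2-SVP in the gas phase and the energies are given in electronic energy, unless something else is named; a barrier is counted from the minimum at the reactant end of the path.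

Do C1-N8 and N9-C3 change together or one after the other? Along the path C1-N8 and N9-C3 change together. Along the path the bonds change in one stage.

Where does the transition state lie? The transition state lies at 27% of the stretch of the path in which the bonds change, and judged by how far the bond changes have come, the transition state is early. The atoms to watch there are C1, N8, N9 and C3. 27% into the stretch of the path in which the bonds change, the electronic energy at B3LYP-D3(BJ)/def2-SVP in the gas phase stands at 9.5 kcal/mol above the minimum at the reactant end of the path; C1-N8 is 1.84 Å long (bond order 0.56), N9-C3 is 1.79 Å long (0.60).

How high is the barrier? The calculation finds a barrier in electronic energy above the minimum at the reactant end of the path at B3LYP-D3(BJ)/def2-SVP in the gas phase that comes to 9.5 kcal/mol. Beside it stands a barrier in electronic energy above the minimum at the reactant end of the path at ωB97M-V/def2-TZVP//B3LYP-D3(BJ)/def2-SVP in the gas phase that comes to 12.7 kcal/mol.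

C1-N8 and N9-C3 are again the bonds to read at the next point. 75% into the stretch of the path in which the bonds change, the electronic energy at B3LYP-D3(BJ)/def2-SVP in the gas phase stands at 12.2 kcal/mol below the minimum at the reactant end of the path; C1-N8 is 2.29 Å long (bond order 0.10), N9-C3 is 2.31 Å long (0.11). At 75% of that stretch the path is not yet at its end: the energy there lies 24.3 kcal/mol above the minimum at the product end of the path. The calculation gives a reaction energy in electronic energy between the minima at the two ends of the path at B3LYP-D3(BJ)/def2-SVP in the gas phase that comes to -36.5 kcal/mol.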